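`C[C:5](N)([N:3]=[CH2:4])[C:7](=O)O`

A: Begin with the ring in which the bonds change. At the saddle point the reacting atoms H4, C4, N3, C5 and C7 form a ring of five atoms. The whole step is `C[C:5](N)([N:3]=[CH2:4])[C:7](=O)O>>C[C:5](N)=[N+:3]=[CH-:4].O=[CH:7]O`.

B: Take me through the reactant.

A: In `C[C:5](N)([N:3]=[CH2:4])[C:7](=O)O` the carbon C5 carries a methyl group, an amino group, the imine nitrogen N3 and the carboxyl carbon C7. N3 is doubly bonded to the methylene carbon C4, and H4 is one of the hydrogens on C4.

B: Which bonds change?

A: C4-H4 breaks and C5-C7 breaks. C7-H4 forms. C5-N3 rises to a double bond.

B: So the carboxyl carbon leaves C5 and takes a hydrogen with it from C4. What comes out?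

A: Two fragments. One is `O=[CH:7]O`, with the former H4 now on C7. The other is `C[C:5](N)=[N+:3]=[CH-:4]`, drawn with a positive formal charge on N3 and a negative one on C4.

B: Where were the structures optimised?

A: The saddle point and the minima on both sides were optimised at B3LYP-D3(BJ)/def2-SVP in the gas phase. The remaining levels are single points on those structures.

B: Then the open questions. How high is the barrier at the geometry's own level? What does each further level make of it? How many units does it move from one level to another?

A: The convention comes ahead of any energy: what follows is electronic energy at B3LYP-D3(BJ)/def2-SVP in the gas phase wherever nothing else is named, with each barrier counted from the minimum at the reactant end of the path.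

B: Now the barriers, level by level.

A: For this step, the barrier in electronic energy above the minimum at the reactant end of the path in the gas phase, always with the saddle point and the minima on both sides as optimised at B3LYP-D3(BJ)/def2-SVP, comes to 53.8 kcal/mol at B3LYP-D3(BJ)/def2-SVP, 53.8 kcal/mol at B3LYP/def2-SVP, 61.8 kcal/mol at M06-2X/def2-TZVP and 61.7 kcal/mol at ωB97M-V/def2-TZVP.

B: And the reaction energy at the geometry's own level?

A: Between the two ends, the calculation finds a 34.4 kcal/mol reaction energy in electronic energy between the minima at the two ends of the path at B3LYP-D3(BJ)/def2-SVP in the gas phase.

B: What does the dispersion term do to the barrier?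

A: Computed with and without that term, at B3LYP-D3(BJ)/def2-SVP, in electronic energy, the D3(BJ) dispersion term moves the barrier, counted from the minimum at the reactant end of the path, by 0.0 kcal/mol, which counts as about the same.

B: Now the shifts against the geometry's own level, in the same order.

A: For one of the two triple-zeta single points, going from B3LYP-D3(BJ)/def2-SVP to M06-2X/def2-TZVP//B3LYP-D3(BJ)/def2-SVP, in electronic energy in the gas phase, raises the barrier, counted from the minimum at the reactant end of the path, by 8.0 kcal/mol.

B: And the remaining one?

A: There, going from B3LYP-D3(BJ)/def2-SVP to ωB97M-V/def2-TZVP//B3LYP-D3(BJ)/def2-SVP, in electronic energy in the gas phase, raises the barrier, counted from the minimum at the reactant end of the path, by 7.9 kcal/mol.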